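The bonds that have to be made and broken are read from the reaction as drawn: `C[C:2]#[N+:1][S-:3].C[C:4](C)=[N:8]C(F)(F)F>>C[C:2]1=[N:1][S:3][N:8](C(F)(F)F)[C:4]1(C)C`. The step drawn here, read from left to right, is a 1,3-dipolar cycloaddition of a nitrile sulfide to an imine. This way round is one of two ways in which these two partners could add; calculation alone does not settle which way such partners take in an experiment. On the left stand two molecules. The nitrile sulfide joins C2 to N1 by a triple bond and N1 to S3 by a single bond, with a formal positive charge on N1 and a formal negative charge on S3; a methyl group sits on C2. The imine has a double bond between C4 and N8, two methyl groups on C4 and a trifluoromethyl group on N8. C2-C4 forms, joining the carbon end of the nitrile sulfide to the imine carbon, and S3-N8 forms, joining the sulfur end to the imine nitrogen. No pair of atoms bonded on the left is parted on the right. C4-N8 drops to a single bond, and C2-N1, triple on the left, is drawn double on the right. The right side holds one molecule with no formal charges. Its ring has five members: two carbons, two nitrogens and one sulfur. In that product, S3 is bonded to N1 and N8, C4 to two methyl carbons, C2 and N8, and N8 to C4, S3 and the trifluoromethyl carbon. Only the level of the energy changes: the geometries are those of B3LYP-D3(BJ)/def2-SVP; the energies are electronic, in the gas phase; a reaction energy is the difference between the separate, relaxed molecules of the two sides. The reaction energy of this step is -24.0 kcal/mol at B3LYP-D3(BJ)/def2-SVP, -32.0 kcal/mol at ωB97M-V/def2-TZVP: a shift of -8.0 kcal/mol. Over 69 counted steps of this class, the median shift is -5.4 kcal/mol, with eight of ten between -6.8 kcal/mol and -4.4 kcal/mol; this step is not among those counted; it lies under that span. As to a further step of the class, the reaction energy at ωB97M-V/def2-TZVP is estimated as the one at B3LYP-D3(BJ)/def2-SVP less 5.4 kcal/mol, with a margin of 1.4 kcal/mol, as far as that span reaches from the median; the margin is on the shift between the two levels alone, not on how accurate either level is. For this step the rule yields -24.0 kcal/mol less 5.4 kcal/mol, that is -29.4 kcal/mol; the value computed at ωB97M-V/def2-TZVP is -32.0 kcal/mol, 2.6 kcal/mol away, outside the margin.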